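`CC(C)O[C:9](=[O:5])[CH:4]=[C:3]=[O:1].FC(F)(F)[C:10]#[CH:7]>>CC(C)O[c:9]1[o:5][cH:7][c:10](C(F)(F)F)[c:3](=[O:1])[cH:4]1`

`c1ccc([C:9]([CH:4]=[C:3]=[O:1])=[O:5])cc1.FC(F)(F)[C:10]#[CH:7]>>FC(F)(F)[c:10]1[c:3](=[O:1])[cH:4][c:9](-c2ccccc2)[o:5][cH:7]1`

One class holds both reactions shown: taken from left to right as drawn, either one is a [4+2] cycloaddition of an alpha-oxoketene with an alkyne to a 4H-pyran-4-one.

The single change between the two structures stands on C9: the isopropoxy member has an isopropoxy group there, the phenyl member a phenyl group. On the left-hand side of each reaction stand two molecules. One is the alpha-oxoketene, in which C9 carries O5 as a carbonyl oxygen and is joined to C4, while C4 is doubly bonded to C3 and C3 doubly bonded to O1. The other is one and the same alkyne in both reactions, with a triple bond C7-C10; C7 bears hydrogen and C10 the trifluoromethyl group. On the right-hand side stands one molecule, a six-membered ring of O5, C7, C10, C3, C4 and C9, with O1 as the carbonyl oxygen on C3. Two bonds form in both reactions: O5-C7 and C3-C10. No bond between the labelled atoms is gone, but the drawn order changes at four others. O5-C9 drops to a single bond, C4-C3 drops to a single bond, C7-C10 drops to a double bond, and C9-C4 rises to a double bond. The varied group sits on C9 on each side: on the left on the carbonyl carbon, on the right on the ring carbon between O5 and C4. It therefore stands on an atom whose bonds change, and next to O5, one end of the new bond O5-C7.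

Reactants and products keep the structures optimised at B3LYP-D3(BJ)/def2-SVP, at whichever level their energy is computed; one definition serves both members: right-hand side less left-hand side, taken between the separate, relaxed molecules of the two sides; only the level changes; the reaction energies stay electronic and in the gas phase; reaction energies are ranked with their signs, the more negative being the lower, and not ranked at 1.0 kcal/mol or less apart.

At B3LYP-D3(BJ)/def2-SVP the isopropoxy member shows a reaction energy of -53.8 kcal/mol, the phenyl member one of -68.0 kcal/mol: the phenyl member is lower in reaction energy by 14.2 kcal/mol.

For the reaction energy at B3LYP-D3(BJ)/def2-TZVP the calculation returns -45.4 kcal/mol for the isopropoxy member and -59.1 kcal/mol for the phenyl member; the difference comes to 13.7 kcal/mol, and the lower value belongs to the phenyl member.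

The difference, the phenyl member's reaction energy less the isopropoxy member's, is what a formal exchange would cost or give: the phenyl member's reaction forwards together with the isopropoxy member's backwards.

On going from B3LYP-D3(BJ)/def2-SVP to B3LYP-D3(BJ)/def2-TZVP the reaction energy of the isopropoxy member shifts by +8.4 kcal/mol, the one of the phenyl member by +8.9 kcal/mol: the difference goes from -14.2 kcal/mol to -13.7 kcal/mol, a change of 0.5 kcal/mol.

In this class, where 333 pairs of 229 reactions are counted, a pair's difference changes by a median of 0.3 kcal/mol, against 7.8 kcal/mol for a reaction energy alone, both as sizes; in eight pairs out of ten the change is 0.7 kcal/mol or less; a lower member can be named at B3LYP-D3(BJ)/def2-SVP in 217 pairs: at B3LYP-D3(BJ)/def2-TZVP the same member is lower in 210, the other in none, and the call is too close in 7; this pair was itself counted.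

In the case of one more pair from this class, the difference at B3LYP-D3(BJ)/def2-TZVP can be put equal to the one at B3LYP-D3(BJ)/def2-SVP, a rule that is off by 0.7 kcal/mol or less eight times out of ten; of the 217 ranked pairs the ranking survives in 210; single reaction energies are shifted at least twice as much, 7.8 kcal/mol against 0.3 kcal/mol in the median; the accuracy of either level is not what these counts test.

In this pair the difference changes by 0.5 kcal/mol, within the rule's 0.7 kcal/mol; at B3LYP-D3(BJ)/def2-SVP as at B3LYP-D3(BJ)/def2-TZVP, the lower reaction energy belongs to the phenyl member.

How often such an estimate holds was counted on some computed cases of the class; for further cases it may hold less often.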